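`CCC(=O)[C@H:3]1[CH2:6][C:8](C(F)(F)F)=[N:5]1>>CCC(=O)/[CH:3]=[N:5]/[C:8](C(F)(F)F)=[CH2:6]`

`N#CC[C@H:3]1[CH2:6][C:8](C(F)(F)F)=[N:5]1>>N#CC/[CH:3]=[N:5]/[C:8](C(F)(F)F)=[CH2:6]`

The two reactions shown share their class: either one, taken from left to right as drawn, is a four-electron ring opening of a 1-azetine.

Same core in the propanoyl member and the cyanomethyl member: a four-membered ring of three carbons and one nitrogen, with a trifluoromethyl group on it. Left-hand side, both members: the ring runs C3, C6, C8, N5. C6 is a methylene, C8 carries the trifluoromethyl group and is drawn double to N5, and C3 carries one hydrogen and the varied group. Right-hand side, both members: an open chain running C3, N5, C8, C6, with a methylene end at C6. Bond changes, told once for both: C6-C3 breaks, and that is the ring gone. N5-C3 rises to a double bond, C6-C8 rises to a double bond, and C8-N5 drops to a single bond. Note to self: the one changed group sits on C3, on both sides, directly on an atom whose bonds change. In the propanoyl member it is attached through its carbonyl carbon; in the cyanomethyl member, through a methylene carbon that carries the cyano group. On the left, C3 is the ring carbon of the C6-C3 bond; on the right, it is the carbon end of the N5-C3 double bond.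

Neither the kind of energy nor the level changes: each number is an electronic reaction energy at B3LYP-D3(BJ)/def2-SVP; two reaction energies within 1.0 kcal/mol of each other are too close to call; otherwise the more negative one is named as the lower; the same structures, those optimised in the gas phase, are used in both media; either member's reaction energy is a difference between the reactant and the product, each at its lowest located minimum: right-hand side less left-hand side. In the gas phase the reaction energy of the propanoyl member is -10.0 kcal/mol and that of the cyanomethyl member -7.3 kcal/mol: the propanoyl member is lower in reaction energy by 2.7 kcal/mol. Taken in a conductor-like polarizable continuum model of toluene, the reaction energy is -9.2 kcal/mol in the propanoyl member's case and -6.8 kcal/mol in the cyanomethyl member's; the two differ by 2.4 kcal/mol, with the propanoyl member the lower. The difference, the cyanomethyl member's reaction energy less the propanoyl member's, is what a formal exchange would cost or give: the cyanomethyl member's reaction forwards together with the propanoyl member's backwards. The shifts from the gas phase to the conductor-like model of toluene are +0.8 kcal/mol (the propanoyl member) and +0.5 kcal/mol (the cyanomethyl member); with its sign, the difference is +2.7 kcal/mol before and +2.4 kcal/mol after the change, 0.3 kcal/mol apart. In this class, where 313 pairs of 264 reactions are counted, one reaction energy shifts by 0.5 kcal/mol and a pair's difference by 0.2 kcal/mol (median sizes); in eight pairs out of ten the difference changes by 0.5 kcal/mol at most; a lower member can be named in the gas phase in 232 pairs: in the conductor-like model of toluene the same member is lower in 225, the other in none, and the call is too close in 7; this pair is part of that count. On a further pair from this class, take the difference in the conductor-like model of toluene to be its value in the gas phase: within 0.5 kcal/mol of that value eight times out of ten; of the 232 ranked pairs the ranking survives in 225; for a single reaction energy the median shift is 0.5 kcal/mol, two times the difference's 0.2 kcal/mol or more; agreement between the two settings is counted; the accuracy of the continuum model is a separate matter. Carried over unchanged, this pair's difference would be off by 0.3 kcal/mol, within the 0.5 kcal/mol allowed; in the gas phase as in the conductor-like model of toluene, the lower reaction energy belongs to the propanoyl member.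

How often such an estimate holds was counted on some computed cases of the class; for further cases it may hold less often.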